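The bonds to be broken and those that change their order are read off the labelled atoms of `COc1cccc(-[n:4]2[n:9][c:6](C)[o:2][c:7]2=O)c1>>COc1cccc([N-:4][N+:9]#[C:6]C)c1.O=[C:7]=[O:2]`. As drawn, from left to right, this step is a loss of carbon dioxide from a 1,3,4-oxadiazol-2(3H)-one to a nitrile imine. One reactant gives two products. The reactant is a five-membered heterocycle whose ring runs N4, N9, C6, O2, C7, with C7 bonded again to N4. N4 bears a meta-methoxyphenyl group and has three single bonds: to N9, to C7 and to the benzene ring. N9 bears no substituent and is joined to C6 by the double bond of the ring. C6 carries a methyl group and is bonded to O2, the ring oxygen. C7 is a carbonyl carbon between O2 and N4; its exocyclic oxygen has no label. Two bonds of the ring break, C6-O2 and N4-C7. These two breaks part the ring into a chain of N4, N9 and C6 and a unit of C7, O2 and the carbonyl oxygen. No bond forms between atoms that were apart. C7-O2 rises to a double bond, and C7 now bears two double-bonded oxygens in carbon dioxide. C6-N9 rises to a triple bond; N9 now carries a formal positive charge. N4, bonded to the aryl group and N9 alone, carries a formal negative charge. N4-N9 is drawn as a single bond on both sides. The methyl group on C6 and the methoxy group on the benzene ring stand unchanged. In this class one molecule passes through the saddle point; level, geometries and harmonic frequencies: B3LYP-D3(BJ)/def2-SVP, gas phase; both barriers count from the reactant at its lowest located minimum. Vibrations keep half a quantum each even at absolute zero: the zero-point energy; its change on the way to the saddle point goes into the barrier. In electronic energy 53.9 kcal/mol, with zero-point energy 50.3 kcal/mol: this reaction's correction comes to -3.6 kcal/mol. 83 reactions counted for the class: a median correction of -3.3 kcal/mol, four in five between -3.6 kcal/mol and -3.0 kcal/mol. Taking 3.3 kcal/mol off the electronic barrier of each of these reactions gave the one with zero-point energy to within 0.3 kcal/mol in at least four cases in five: the margin to keep. Here: 53.9 kcal/mol less 3.3 kcal/mol leaves 50.6 kcal/mol, against 50.3 kcal/mol computed: 0.3 kcal/mol apart, inside the margin.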